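Question: in the step `C1O[C@H]1[C@@H]1[O:8][CH2:9]1>>C1O[C@H]1[C@@H]1[O+:8]=[C-:9]1.[H][H]`, where H9a-H9b forms and C9-H9a and C9-H9b break, what barrier does the step carry?

Its class: steps of two public data sets, computed anew, in which bonds between the same elements form, break and change their order in the same pattern.

H9a-H9b forms between two hydrogen atoms on one carbon, C9, and C9-H9a and C9-H9b, the two carbon-hydrogen bonds of that carbon, break. The reactant is a pair of oxirane rings, each a three-membered ring of two carbons and one oxygen, joined by a single carbon-carbon bond between one ring carbon of each. The two linking carbons are methine carbons, each with one hydrogen and each drawn with a defined configuration. The remaining carbon of each ring is a methylene carbon. C9 is the methylene carbon of the ring that reacts: it is bonded to O8, to the methine carbon of its ring, and to H9a and H9b. O8 is the ring oxygen there, bonded to C9 and to that methine carbon, and it carries no formal charge as drawn. The other oxirane ring bears no labels and stands as a substituent on the methine carbon. At the saddle point three of the four named atoms form a ring, and a bond that changes lies outside it. The organic product keeps its three-membered ring, and C9-O8 rises to a double bond. O8 now bears a formal positive charge, and C9 bears a formal negative charge and no hydrogen. H9a and H9b leave as a molecule of dihydrogen.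

Electronic energies in the gas phase, barriers from the minimum at the reactant end of the path; both levels on geometries from B3LYP-D3(BJ)/def2-SVP.

This step's barrier reads 91.4 kcal/mol at B3LYP/def2-SVP and 90.9 kcal/mol at B3LYP-D3(BJ)/def2-SVP, a move by -0.5 kcal/mol.

Its class, 75 steps computed alike, has a median of -0.7 kcal/mol for that change, with eight of ten from -0.9 kcal/mol to -0.5 kcal/mol: this step lies at the upper edge of that span.

What to allow for on a next step of this class computed alike: 0.2 kcal/mol around the barrier at B3LYP/def2-SVP with the class's median added, as in eight of ten or more of these steps.

For this step too the sum came within the allowance: 90.7 kcal/mol, 0.2 kcal/mol from its barrier at B3LYP-D3(BJ)/def2-SVP; without the median added the miss is 0.5 kcal/mol; this step is one of the 75 steps counted.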